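`COC(=O)[C:2](C)=[N+:3]=[N-:1].C[C:7]#[C:8]C1OCCO1`

What can be read off the drawings before anything is calculated? The dipole is the same in both reactions: `COC(=O)[C:2](C)=[N+:3]=[N-:1]`, a diazo compound whose carbon C2 carries a methyl group and an ester group. The partner in each case is an alkyne with a methyl group on C7. The one change sits on the other alkyne carbon, C8. The 1,3-dioxolan-2-yl member is `C[C:7]#[C:8]C1OCCO1`, where a ring carbon bearing two oxygens is bonded directly to C8. The (methoxycarbonyl)methyl member is `COC(=O)C[C:8]#[C:7]C`, where a methylene stands between C8 and the ester carbonyl.

The two reactions are drawn as `COC(=O)[C:2](C)=[N+:3]=[N-:1].C[C:7]#[C:8]C1OCCO1>>COC(=O)[C@@:2]1(C)[N:3]=[N:1][C:8](C2OCCO2)=[C:7]1C` and `COC(=O)[C:2](C)=[N+:3]=[N-:1].COC(=O)C[C:8]#[C:7]C>>COC(=O)C[C:8]1=[C:7](C)[C@:2](C)(C(=O)OC)[N:3]=[N:1]1`. C2-C7 forms, N1-C8 forms, and a ring of five atoms closes. The varied group therefore stands on an atom that gains a bond.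

What should such a change do to the barrier? The forecaster reasoned that neither group would be conjugated with the triple bond. It reasoned that the ester behind its methylene would reach C8 only weakly. Two oxygens on the carbon attached to C8 should pull electron density from the alkyne more strongly. That pull should make C8 a better partner for the terminal nitrogen N1. The forecaster thought the ring oxygens might also offer electrostatic help near the diazo carbon, but mistook their position: their ring sits on C8, which bonds to N1 at the other end of the dipole. The forecaster judged that branching at the attached carbon would weigh less than these effects. The forecaster expected the 1,3-dioxolan-2-yl member to have the lower barrier and guessed a size for the gap.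

Any test of this needs a common convention: unless something else is named, barriers are counted from the complex of the two partners and given in electronic energy, in the gas phase, at ωB97M-V/def2-TZVP//B3LYP-D3(BJ)/def2-SVP. On the direction of the effect, the blind forecast that the 1,3-dioxolan-2-yl member would have the lower barrier holds: the barrier in electronic energy above the complex of the two partners at ωB97M-V/def2-TZVP//B3LYP-D3(BJ)/def2-SVP in the gas phase for the 1,3-dioxolan-2-yl member, 25.4 kcal/mol, is lower than that for the (methoxycarbonyl)methyl member, 27.3 kcal/mol. As for its size, the blind forecast of 1.3 kcal/mol for the gap by which the 1,3-dioxolan-2-yl member would lie below the other, both barriers taken in electronic energy above the complex of the two partners at ωB97M-V/def2-TZVP//B3LYP-D3(BJ)/def2-SVP in the gas phase, came out 0.6 kcal/mol too small, which counts as a hit. Put as one statement from the calculation, the barrier in electronic energy above the complex of the two partners at ωB97M-V/def2-TZVP//B3LYP-D3(BJ)/def2-SVP in the gas phase of the 1,3-dioxolan-2-yl member lies 1.9 kcal/mol below that of the (methoxycarbonyl)methyl member.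

Does anything differ in how far the bonds have come at the transition state? To ask that, a measure is needed: by bond order is meant the Wiberg bond order in the IAO basis, at B3LYP-D3(BJ)/def2-SVP. For the forming bonds C2-C7 and N1-C8, the two members are about the same in the mean share of their change in bond order that the two forming bonds have made, the share of its change in bond order that C2-C7 has made, the share of its change in bond order that N1-C8 has made and the synchronicity, all at the transition state. Where on the path does the saddle point stand? The transition state is early in both members.

And what of the far end of the path? The reaction energy in electronic energy between the minima at the two ends of the path at ωB97M-V/def2-TZVP//B3LYP-D3(BJ)/def2-SVP in the gas phase for the (methoxycarbonyl)methyl member, -42.7 kcal/mol, and that for the 1,3-dioxolan-2-yl member, -42.8 kcal/mol, are about the same.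

One check remains: what do the barriers look like at the level used for the geometries? The 1,3-dioxolan-2-yl member shows a 24.8 kcal/mol barrier in electronic energy above the complex of the two partners at B3LYP-D3(BJ)/def2-SVP in the gas phase for the 1,3-dioxolan-2-yl member. The (methoxycarbonyl)methyl member shows a 26.0 kcal/mol barrier in electronic energy above the complex of the two partners at B3LYP-D3(BJ)/def2-SVP in the gas phase for the (methoxycarbonyl)methyl member.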